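`C[N+:3](=[CH2:10])[CH-:5][C:4](C#N)=[C:6](C)[CH3:7]`

A: Start with what sits on the reacting atoms. C10 is a methylene end, double-bonded to N3, which has the formal positive charge and carries a methyl group. N3 also holds C5, the carbon with the formal negative charge. C5 is joined to C4, which carries the cyano group. C4 is double-bonded to C6, and C6 carries two methyl groups, one of them C7.

B: And the step as drawn?

A: It runs `C[N+:3](=[CH2:10])[CH-:5][C:4](C#N)=[C:6](C)[CH3:7]>>C[N:3]([CH3:10])/[CH:5]=[C:4](/C#N)[C:6](C)=[CH2:7]`

B: So H7-C7 breaks and H7-C10 forms. C7-C6 rises to a double bond, C6-C4 drops to a single bond, C4-C5 rises to a double bond, and N3-C10 drops to a single bond.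

A: The step drawn here, read from left to right, is a [1,6] shift of hydrogen from a methyl group, cis to the dipole on the far carbon of the vinyl group, to the methylene end of a vinyl azomethine ylide, giving an N-methyl-1-aminodiene.

B: How high is the saddle point, then? And how far does that number move with the kind of energy, the level and the medium?

A: Unless something else is named, an energy here is an electronic energy at ωB97M-V/def2-TZVP on geometries from B3LYP-D3(BJ)/def2-SVP in the gas phase and a barrier is counted from the reactant at its lowest located minimum. On that footing, the calculation finds a barrier that comes to 6.7 kcal/mol above the reactant at its lowest located minimum, in electronic energy at ωB97M-V/def2-TZVP//B3LYP-D3(BJ)/def2-SVP in the gas phase.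

B: What comes in with zero-point energy?

A: Zero-point energy is the vibrational energy that a molecule keeps even in its lowest vibrational state. With it, the step has a barrier that comes to 5.0 kcal/mol above the reactant at its lowest located minimum, in electronic energy with zero-point energy at ωB97M-V/def2-TZVP//B3LYP-D3(BJ)/def2-SVP in the gas phase.

B: Enthalpy?

A: Enthalpy brings a barrier that comes to 4.2 kcal/mol above the reactant at its lowest located minimum, in enthalpy at ωB97M-V/def2-TZVP//B3LYP-D3(BJ)/def2-SVP in the gas phase.

B: And free energy, with its low modes and its standard state?

A: The harmonic treatment gives a barrier that comes to 5.8 kcal/mol above the reactant at its lowest located minimum, in free energy (harmonic, 1 atm) at ωB97M-V/def2-TZVP//B3LYP-D3(BJ)/def2-SVP in the gas phase. The Grimme treatment of the low modes yields a barrier that comes to 5.7 kcal/mol above the reactant at its lowest located minimum, in free energy (low modes after Grimme, 1 atm) at ωB97M-V/def2-TZVP//B3LYP-D3(BJ)/def2-SVP in the gas phase. Its partner in the other standard state is a barrier that comes to 5.7 kcal/mol above the reactant at its lowest located minimum, in free energy (low modes after Grimme, 1 M) at ωB97M-V/def2-TZVP//B3LYP-D3(BJ)/def2-SVP in the gas phase.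

B: Now keep the geometries and change the method.

A: Level after level on the same structures (the saddle point and the minima on both sides, from B3LYP-D3(BJ)/def2-SVP), the barrier in electronic energy above the reactant at its lowest located minimum in the gas phase reads 4.1 kcal/mol at B3LYP-D3(BJ)/def2-SVP, 6.4 kcal/mol at B3LYP-D3(BJ)/def2-TZVP, 6.6 kcal/mol at M06-2X/6-311+G(d,p), 4.4 kcal/mol at PBE0-D3(BJ)/def2-TZVP and 6.7 kcal/mol at ωB97M-V/def2-TZVP.

B: What do the continuum models do?

A: For the first, at B3LYP-D3(BJ)/def2-SVP, in electronic energy, the SMD (solvation model based on density) continuum model of acetonitrile in place of the gas phase moves the barrier, counted from the reactant at its lowest located minimum, by 0.4 kcal/mol: the two values count as about the same. For the second, at B3LYP-D3(BJ)/def2-SVP, in electronic energy, the SMD (solvation model based on density) continuum model of toluene in place of the gas phase moves the barrier, counted from the reactant at its lowest located minimum, by 0.3 kcal/mol: the two values count as about the same.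

B: Where does the step lead?

A: The path shows a reaction energy of -23.7 kcal/mol between the minima at the two ends of the path, in electronic energy at B3LYP-D3(BJ)/def2-SVP in the gas phase. It closes with a reaction energy of -27.2 kcal/mol between the minima at the two ends of the path, in electronic energy at ωB97M-V/def2-TZVP//B3LYP-D3(BJ)/def2-SVP in the gas phase.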